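`[CH2:6]=[O+:5][O-:1].CC(C)(C)OC(=O)[CH:2]=[CH2:7]>>CC(C)(C)OC(=O)[C@H:2]1[O:1][O:5][CH2:6][CH2:7]1`

`[CH2:6]=[O+:5][O-:1].COc1cccc([CH:2]=[CH2:7])c1>>COc1cccc([C@@H:2]2[O:1][O:5][CH2:6][CH2:7]2)c1`

The two reactions shown share their class: either one, taken from left to right as drawn, is a 1,3-dipolar cycloaddition of a carbonyl oxide to an alkene.

The carbonyl oxide on the left-hand side is the same molecule in the tert-butoxycarbonyl member and in the 3-methoxyphenyl member: a chain C6, O5, O1, with a double bond from the methylene carbon C6 to the positively charged O5 and a negative charge on the terminal O1. Its partner on that side is in each case an alkene with one substituent, with C2 as the substituted carbon and C7 as the methylene end. The right-hand side of each member is a single molecule that contains a five-membered ring with two adjacent oxygen atoms. In ring order its atoms are C2, O1, O5, C6 and C7. The right-hand side has two bonds that the left-hand side lacks, C6-C7 and O1-C2. C6-O5 drops to a single bond, C7-C2 drops to a single bond, and the formal charges on O5 and O1 are gone. The one group that differs is the substituent on C2: tert-butoxycarbonyl in the tert-butoxycarbonyl member, 3-methoxyphenyl in the 3-methoxyphenyl member. On the left-hand side this group is bonded directly to C2, a carbon of the alkene double bond; on the right-hand side it is bonded to the same C2, now a ring carbon bearing the new bond to O1.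

Neither the kind of energy nor the medium changes: each number is an electronic reaction energy in the gas phase; lower means more negative or less positive, and a lower member is named only where the two differ by more than 1.0 kcal/mol; either member's reaction energy is a difference between the separate, relaxed molecules of the two sides: right-hand side less left-hand side; the structures of reactants and products were optimised once, at B3LYP-D3(BJ)/def2-SVP, and both levels use them. The tert-butoxycarbonyl member has a reaction energy of -69.1 kcal/mol at M06-2X/def2-TZVP, the 3-methoxyphenyl member one of -70.4 kcal/mol, so that the 3-methoxyphenyl member lies 1.3 kcal/mol lower. At ωB97M-V/def2-TZVP the tert-butoxycarbonyl member shows a reaction energy of -69.1 kcal/mol, the 3-methoxyphenyl member one of -70.7 kcal/mol; the 3-methoxyphenyl member's reaction energy is the lower of the two, by 1.6 kcal/mol. The difference, the 3-methoxyphenyl member's reaction energy less the tert-butoxycarbonyl member's, is what a formal exchange would cost or give: the 3-methoxyphenyl member's reaction forwards together with the tert-butoxycarbonyl member's backwards. Between M06-2X/def2-TZVP and ωB97M-V/def2-TZVP the shifts in reaction energy are 0.0 kcal/mol for the tert-butoxycarbonyl member, -0.3 kcal/mol for the 3-methoxyphenyl member; the difference between the two changes by 0.3 kcal/mol, from -1.3 kcal/mol to -1.6 kcal/mol. From 175 reactions of this class 196 pairs were formed and counted: this change of level shifts a reaction energy by 0.3 kcal/mol and the difference within a pair by 0.3 kcal/mol, median sizes; in eight pairs out of ten the difference changes by at most 0.5 kcal/mol; 128 pairs can be ranked at M06-2X/def2-TZVP, and at ωB97M-V/def2-TZVP the ranking is unchanged in 121, reversed in none and lost, as too close, in 7; this pair is part of that count. Given a further pair from this class, the difference at M06-2X/def2-TZVP serves as the estimate at ωB97M-V/def2-TZVP, to within 0.5 kcal/mol eight times out of ten; in 121 of the 128 ranked pairs the lower member stays the same; here the difference is no steadier than a single reaction energy, whose median shift is 0.3 kcal/mol against 0.3 kcal/mol; agreement between the two settings is counted; the accuracy of either level is a separate matter. For this pair the rule is off by 0.3 kcal/mol, a miss within the 0.5 kcal/mol that covers eight pairs in ten; the 3-methoxyphenyl member stays the lower member, at M06-2X/def2-TZVP and at ωB97M-V/def2-TZVP.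

How often such an estimate holds was counted on some computed cases of the class; for further cases it may hold less often.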